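`CC[C@H:5]1[CH:8]=[CH:6][CH2:1][N:4]=[N:2]1>>CC/[CH:5]=[CH:8]\[CH:6]=[CH2:1].[N:4]#[N:2]`

`c1cc([C@@H:5]2[CH:8]=[CH:6][CH2:1][N:4]=[N:2]2)co1>>c1cc(/[CH:5]=[CH:8]\[CH:6]=[CH2:1])co1.[N:2]#[N:4]`

Each of the two reactions drawn here, read from left to right, is a retro-Diels-Alder loss of dinitrogen from a 3,6-dihydropyridazine to a diene. The single change between the two structures lies on C5: the ethyl member carries an ethyl group there, and the 3-furyl member carries a 3-furyl group, a five-membered ring with one oxygen atom, attached to C5 through a ring carbon. Each reactant contains a six-membered ring, closed by the atoms C5, C8, C6, C1, N4 and N2 in that sequence. Within this ring, one double bond joins C8 and C6, and another joins N4 and N2. C1 is a methylene carbon, and C5 bears one hydrogen besides its group. Both reactions break the same two bonds, C5-N2 and C1-N4, and the drawing joins no pair of atoms that were apart. C5-C8 rises to a double bond, and so does C6-C1. C8-C6 drops to a single bond. N4-N2 becomes the triple bond of dinitrogen. The varied group therefore stands directly on a reacting atom, C5, which loses its bond to N2. Two products leave each reaction: dinitrogen and an open-chain diene. The four diene carbons run C5, C8, C6, C1, with the varied group on C5 at one end and a methylene group at the other.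

The kind of energy and the level stay the same throughout: electronic energy, at B3LYP-D3(BJ)/def2-SVP; both members' barriers are counted from the reactant at its lowest located minimum; a gap is called only where it is larger than 1.0 kcal/mol; one set of geometries, from the gas phase, serves both media. In the gas phase, the ethyl member has a barrier of 12.2 kcal/mol and the 3-furyl member one of 8.5 kcal/mol, a gap of 3.7 kcal/mol with the 3-furyl member as the lower. The ethyl member's barrier stands at 14.4 kcal/mol and the 3-furyl member's at 10.8 kcal/mol in a conductor-like polarizable continuum model of acetonitrile: the two lie 3.6 kcal/mol apart, and the 3-furyl member has the lower barrier. The barriers move by +2.2 kcal/mol for the ethyl member and by +2.3 kcal/mol for the 3-furyl member between the gas phase and the conductor-like model of acetonitrile; the gap, the 3-furyl member's barrier less the ethyl member's, goes from -3.7 kcal/mol to -3.6 kcal/mol: a move of 0.1 kcal/mol. Over 315 counted pairs, made of 253 reactions of this class, by size, the median move is 1.9 kcal/mol for a barrier and 0.4 kcal/mol for a gap, and eight gaps of ten move by 0.8 kcal/mol or less; among the 144 pairs with a called gap in the gas phase the order is the same in the conductor-like model of acetonitrile for 124, the other way round for 1 and too close to call for 19; the count takes in this pair too. If a further pair of this class is in question, the gap in the conductor-like model of acetonitrile is estimated as the gap in the gas phase, plus or minus 0.8 kcal/mol in eight cases of ten; a single barrier is another matter: its median move, 1.9 kcal/mol, is at least twice the gap's, 0.4 kcal/mol; none of these numbers says how accurate the continuum model is. This pair's gap moves by 0.1 kcal/mol, within the allowance of 0.8 kcal/mol; the pair's order holds: the 3-furyl member has the lower barrier in the gas phase and in the conductor-like model of acetonitrile.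

How often such an estimate holds was counted on some computed cases of the class; for further cases it may hold less often.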